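Start with the groups on the two reacting carbons, and take them from the structures as drawn: `C[O:9][C@@H:6](C)[C@@:8](C)(N)[OH:7]>>C[O:9][C@@:8](C)(N)[C@@H:6](C)[OH:7]`. The steps of one class all share one pattern of changing bonds between the same elements; in this step two carbon-oxygen bonds form and two carbon-oxygen bonds break; the members are steps that start from one molecule, taken from two public data sets and computed anew. Membership goes by the changing bonds and by which of them share an atom, not by what else the molecule bears; the largest member has 9 non-hydrogen atoms. What do you see in the reactant? It is a hemiaminal: C8 carries a methyl group, an amino group and the hydroxyl oxygen O7, and it is bonded to C6. And what is on C6? That carbon bears a hydrogen, a methyl group and the methoxy oxygen O9, so the reactant has an ether oxygen on the carbon next to the hemiaminal carbon. O9 also bears a methyl group, and O7 a hydrogen. Which bonds must change? C8-O7 breaks and C6-O9 breaks, while C8-O9 forms and C6-O7 forms, all in the same step. What do these atoms make at the saddle point? There the reacting atoms C6, O7, C8 and O9 form a ring of four atoms. And what is new in the product, an isomer of the reactant? C8 now bears the methoxy oxygen O9 along with its amino and methyl groups, which makes it a hemiaminal ether carbon, and C6 now bears the hydroxyl oxygen O7, which makes it a secondary alcohol carbon. Counted from the minimum at the reactant end of the path: electronic energies, gas phase, geometries from B3LYP-D3(BJ)/def2-SVP throughout. At B3LYP/def2-SVP this step's barrier is 71.6 kcal/mol, at B3LYP-D3(BJ)/def2-SVP 71.1 kcal/mol: a move by -0.5 kcal/mol. The 127 steps of its class computed alike show -0.3 kcal/mol in the median for that change, eight of ten between -0.6 kcal/mol and 0.0 kcal/mol: this step lies inside that span. A small median move, -0.3 kcal/mol: the allowance is what to mind; the barrier at B3LYP-D3(BJ)/def2-SVP of a next step computed alike is estimated by its barrier at B3LYP/def2-SVP with the class's median added, give or take 0.3 kcal/mol: it held in eight of ten or more of these steps. With nothing added this step's barriers at B3LYP/def2-SVP and at B3LYP-D3(BJ)/def2-SVP lie 0.5 kcal/mol apart; adding the median gives 71.3 kcal/mol and leaves 0.2 kcal/mol: within the allowance. The 127 steps counted include this step.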